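What can be known before any calculation? Only what the drawing shows, so start there. The azide `N#Cc1ccc([N:9]=[N+:6]=[N-:5])cc1` is a chain of three nitrogens: N9 carries the benzene ring with its para cyano group, N6 stands in the middle, and N5 is the bare end. The alkene `C[Se][CH:3]=[CH2:7]` has two unlike carbons: C3 carries the methylselanyl group, while C7 is a methylene end. Two nitrogen ends can meet two carbon ends in two ways, and the drawing leaves that choice open.

One way is the path named substituted carbon at terminal nitrogen, `N#Cc1ccc([N:9]=[N+:6]=[N-:5])cc1.C[Se][CH:3]=[CH2:7]>>C[Se][C@H:3]1[N:5]=[N:6][N:9](c2ccc(C#N)cc2)[CH2:7]1`, in which N9-C7 and N5-C3 form. The other is the path named substituted carbon at substituted nitrogen, `N#Cc1ccc([N:9]=[N+:6]=[N-:5])cc1.C[Se][CH:3]=[CH2:7]>>C[Se][C@@H:3]1[N:9](c2ccc(C#N)cc2)[N:6]=[N:5][CH2:7]1`, in which N9-C3 and N5-C7 form. In both, C3-C7 and N6-N9 drop to single bonds. The two products differ in one respect: the carbon with the selenium is bonded either to the bare end N5 or to N9, the nitrogen with the ring.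

What could one wager from the structures alone? The forecaster reasoned that the cyano group would pull density out of the azide and lower its empty orbitals. It reasoned that the selenium lone pairs would push density into the alkene and raise its filled orbital. The forecaster expected that the meeting of these two orbitals would be the dominant interaction. The filled orbital should be largest on C7, and the empty orbital should be largest on N5. N5 bonding to C7 would then be the best match, and N9 would close onto C3. The forecaster argued that the rival pairing would mismatch both orbital coefficients. The forecaster expected that the substituted carbon at substituted nitrogen path would have the lower barrier. It also guessed a definite size for the gap, and it thought that the cyano group would widen the separation.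

So what do the barriers say? What follows is electronic energy at ωB97M-V/def2-TZVP on geometries from B3LYP-D3(BJ)/def2-SVP in the gas phase, with each barrier counted from the separated molecules, wherever nothing else is named. The blind forecast that the substituted carbon at substituted nitrogen path would have the lower barrier holds: the barrier in electronic energy above the separated molecules at ωB97M-V/def2-TZVP//B3LYP-D3(BJ)/def2-SVP in the gas phase on the substituted carbon at substituted nitrogen path, 19.2 kcal/mol, is lower than that on the substituted carbon at terminal nitrogen path, 20.8 kcal/mol. Now the size of the gap: the blind forecast of 3.0 kcal/mol for the gap by which the substituted carbon at substituted nitrogen path would lie below the other, both barriers taken in electronic energy above the separated molecules at ωB97M-V/def2-TZVP//B3LYP-D3(BJ)/def2-SVP in the gas phase, came out 1.4 kcal/mol too large, which counts as a hit. Stated directly, the barrier in electronic energy above the separated molecules at ωB97M-V/def2-TZVP//B3LYP-D3(BJ)/def2-SVP in the gas phase of the substituted carbon at terminal nitrogen path lies 1.6 kcal/mol above that of the substituted carbon at substituted nitrogen path. On these computed barriers, the substituted carbon at substituted nitrogen path is favoured over the substituted carbon at terminal nitrogen path, of the paths computed.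

What do the energies of the geometry method give? The barrier in electronic energy above the separated molecules at B3LYP-D3(BJ)/def2-SVP in the gas phase on the substituted carbon at substituted nitrogen path, 11.8 kcal/mol, is lower than that on the substituted carbon at terminal nitrogen path, 14.5 kcal/mol. And the products on each side? The reaction energy in electronic energy between the separate, relaxed molecules of the two sides at ωB97M-V/def2-TZVP//B3LYP-D3(BJ)/def2-SVP in the gas phase on the substituted carbon at substituted nitrogen path, -32.4 kcal/mol, is lower than that on the substituted carbon at terminal nitrogen path, -31.0 kcal/mol.

Energies alone do not show how the two saddle points are built, and that has to be looked at next. Both have the reacting atoms in a ring of five atoms. The charges are IAO charges and the bond orders are of Wiberg's kind, in the IAO basis, at B3LYP-D3(BJ)/def2-SVP. How far along are the two paths? The transition state is early in both paths. The optimised structure on one path has N9-C7 at 2.13 Å and N5-C3 at 2.16 Å at the transition state of the substituted carbon at terminal nitrogen path. The other path shows N9-C3 at 2.28 Å and N5-C7 at 2.03 Å at the transition state of the substituted carbon at substituted nitrogen path. Within that second structure, at the transition state of the substituted carbon at substituted nitrogen path, N5-C7 is further along than N9-C3.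

The charges on the nitrogen ends can be set side by side. At the bare end, the charge on N5 at the transition state of the substituted carbon at substituted nitrogen path, -0.14 e, and that at the transition state of the substituted carbon at terminal nitrogen path, -0.15 e, are about the same. At the nitrogen that bears the ring, the charge on N9 at the transition state of the substituted carbon at substituted nitrogen path, -0.21 e, is more negative than that at the transition state of the substituted carbon at terminal nitrogen path, -0.16 e.

Does the charge on N9 at the transition state go along with the barrier here?

In this pair the lower barrier in electronic energy above the separated molecules at ωB97M-V/def2-TZVP//B3LYP-D3(BJ)/def2-SVP in the gas phase goes with the more negative charge on N9 at the transition state.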